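How high is the barrier when this sulfur ring opens, and what does its transition state look like?

Good question, and the fair way in is to begin with what the forecaster could see and what it could not. It had the structures, the bonds that change, the level, the medium and the question asked, and it had none of the calculated numbers. You can stand in the same place. The step as drawn is `C1CC([C:3]2=[CH:9][CH:2]=[CH:7][CH2:1][S:5]2)C1>>C1CC([C:3](=[S:5])/[CH:9]=[CH:2]\[CH:7]=[CH2:1])C1`.

As drawn, from left to right, this step is a six-electron ring opening of a 2H-thiopyran, in which the bond from sulfur to the saturated ring carbon breaks, to an open-chain thiocarbonyl compound with a cis middle double bond.

Now read the drawing slowly. The ring holds six atoms: S5, C3, C9, C2, C7 and C1. C3 carries the cyclobutyl group, and it is joined to S5 on one side and to C9 by a double bond on the other. C2 and C7 share the second ring double bond. C1 is the methylene carbon, joined to C7 and to S5. One bond breaks, and that is S5-C1. Around the chain the double bonds shift. S5-C3 rises to a double bond, so C3 ends up as a thiocarbonyl carbon. C2-C9 rises to a double bond. C1-C7 rises to a double bond, which leaves a terminal methylene end. C7-C2 drops to a single bond, and C9-C3 drops to a single bond as well.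

Now follow the forecaster's thinking from those drawings. The forecaster reasoned that a carbon-sulfur double bond would be weak compared with the single bond and carbon-carbon pi bond it would replace. The forecaster concluded that the ring should be favoured and the opening clearly uphill. The forecaster expected the barrier to stand above that of the carbon analogue because the step should be uphill, and it guessed one figure for it. The forecaster argued that the transition state should be late, with its position toward the product side. The forecaster expected the thiocarbonyl group and the terminal alkene to be partly formed there. The forecaster pictured S5-C1 as strongly stretched at that point, and it guessed a length for the bond. The forecaster expected some residual overlap to remain.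

Let us turn to the calculation and take one item at a time. Energies are given in electronic energy at ωB97M-V/def2-TZVP//B3LYP-D3(BJ)/def2-SVP in the gas phase and a barrier is counted from the minimum at the reactant end of the path, unless something else is named. The energy account of the step opens with a 27.0 kcal/mol reaction energy at ωB97M-V/def2-TZVP//B3LYP-D3(BJ)/def2-SVP in the gas phase, in electronic energy, between the minima at the two ends of the path.

You may also ask whether the surrounding medium moves the height. Going from the gas phase to the SMD (solvation model based on density) continuum model of acetonitrile at B3LYP-D3(BJ)/def2-SVP, in electronic energy, moves the barrier, counted from the reactant at its lowest located minimum, by 0.3 kcal/mol: the two values count as about the same. What of the other continuum medium? Going from the gas phase to the SMD (solvation model based on density) continuum model of toluene at B3LYP-D3(BJ)/def2-SVP, in electronic energy, moves the barrier, counted from the reactant at its lowest located minimum, by 0.1 kcal/mol: the two values count as about the same.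

Now the height itself. With the saddle point and the minima on both sides kept as optimised at B3LYP-D3(BJ)/def2-SVP, the barrier in electronic energy above the minimum at the reactant end of the path in the gas phase comes to 26.6 kcal/mol at B3LYP-D3(BJ)/def2-SVP, 26.0 kcal/mol at B3LYP/6-31G(d), 33.3 kcal/mol at M06-2X/def2-TZVP, 33.2 kcal/mol at ωB97X-D/def2-TZVP and 34.1 kcal/mol at ωB97M-V/def2-TZVP. The blind forecast of 30.0 kcal/mol for the barrier in electronic energy above the minimum at the reactant end of the path at ωB97M-V/def2-TZVP//B3LYP-D3(BJ)/def2-SVP in the gas phase lies 4.1 kcal/mol under the calculated value.

Next comes the bond that breaks. For it the calculation has S5-C1 at 1.83 Å at the reactant end of the path and then S5-C1 at 2.60 Å at the transition state. The forecast of 2.30 Å for S5-C1 is 0.30 Å shorter than the calculated value.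

To follow the electrons and the bonds, we need one convention: bond orders are Wiberg bond orders in the IAO basis and charges are IAO charges, at B3LYP-D3(BJ)/def2-SVP. Sulfur carries a charge of 0.15 e on S5 at the reactant end of the path and then a charge of -0.06 e on S5 at the transition state. The methylene carbon carries a charge of -0.31 e on C1 at the reactant end of the path and then a charge of -0.21 e on C1 at the transition state.

What of the route between the two ends? The path runs in one stage.

Let us look at each changing bond in turn. The breaking bond appears as S5-C1 with a bond order of 0.32 at the transition state. Along the chain come S5-C3 with a bond order of 1.54, C1-C7 with a bond order of 1.57 and C2-C9 with a bond order of 1.49. Beside them stand C7-C2 with a bond order of 1.32 and C9-C3 with a bond order of 1.31. S5-C1 has covered 74% of the way to its product bond order.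

Where, then, does the saddle point stand on the path? The blind forecast that the transition state would be late holds: the saddle point is late.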